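`O=[c:2]1[o:7][c:4](-c2c(F)c(F)c(F)c(F)c2F)[n:6][s:3]1`

Read the substituents off the structure: C4 carries a pentafluorophenyl group, joined through one ring carbon, with fluorine on each of the other five ring carbons of that aryl group. C2 carries an exocyclic carbonyl oxygen, which has no label of its own. O7, S3 and N6 carry no substituent at all, and the whole molecule holds no hydrogen. So the aryl group sits on C4, flanked by O7 and N6, while the carbonyl oxygen sits on C2, flanked by O7 and S3.

The step as drawn is `O=[c:2]1[o:7][c:4](-c2c(F)c(F)c(F)c(F)c2F)[n:6][s:3]1>>O=[C:2]=[O:7].Fc1c(F)c(F)c([C:4]#[N+:6][S-:3])c(F)c1F`.

The step drawn here, read from left to right, is a loss of carbon dioxide from a 1,3,4-oxathiazol-2-one to a nitrile sulfide.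

Walking round the reactant for my own notes: C2 is bonded to O7, O7 to C4, C4 to N6, N6 to S3, and S3 back to C2. That makes a five-membered ring of two carbons, one oxygen, one nitrogen and one sulfur.

Two of those ring bonds break: C4-O7 breaks and S3-C2 breaks. Cutting both leaves two fragments, and no new bond forms between atoms that were apart in the reactant.

One fragment is C2 with its two oxygens, O7 and the carbonyl oxygen. C2-O7 rises to a double bond, so C2 ends up with a double bond to each oxygen, and that fragment is carbon dioxide, with C2 in the middle.

The other fragment keeps C4, N6 and S3 in a chain, with the pentafluorophenyl group still on C4 and all five fluorines where they were. N6 stays bonded to S3, and S3 is now terminal, bonded to N6 alone. C4-N6 is drawn as a triple bond in this product.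

The formal charges change as well. The reactant is drawn with none, and neither is carbon dioxide, but the nitrile sulfide is drawn with a plus on N6 and a minus on S3.

At B3LYP-D3(BJ)/def2-SVP in the gas phase: electronic energies, counted from the minimum at the reactant end of the path; a bond's progress is the share made of its change in Wiberg bond order between the path's two ends.

The barrier comes to 33.2 kcal/mol, the reaction energy to +5.3 kcal/mol.

The saddle point has C4-O7 at 2.01 Å (bond order 0.29) and S3-C2 at 2.20 Å (bond order 0.52).

At the saddle point the two breaking bonds have come 61% of their way on the mean; its class, 201 steps computed alike, has a median of 62%, with eight of ten from 61% to 63%: this step lies at the lower edge of that span, within a point of its end.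

Halved at the median of their reaction energies, +8.4 kcal/mol, these steps show a median of 62% at the saddle points of the less uphill half and of 62% in the other half: within a point of each other: in this class the two halves do not part; this step is of the less uphill half.

Three classes, computed alike and ordered by their median reaction energies, each with that median and, behind it, the median of how far the bonds have come at its saddle points: 54 steps of the kind a 1,3-dipolar cycloaddition of a nitrile imine to a carbonyl group: -42.9 kcal/mol, 26%; 180 steps of the kind a 4 pi electrocyclic ring closure of a pentadienyl cation: -21.1 kcal/mol, 29%; this step's own class, 201 steps: +8.4 kcal/mol, 62%.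

In 100 of every 100 steps of this step's class the bond that stands in C4-O7's place is further along at the saddle point than the one in S3-C2's, in 0 the other way round; in 0 the two are level or no call can be made; in this step C4-O7 is the further along.

A next step of this step's class has one point to allow for around the class's median: eight of ten or more of its steps keep within that. On the same geometries the more reliable ωB97M-V/def2-TZVP gives this step a barrier of 40.9 kcal/mol and a reaction energy of +15.8 kcal/mol. At ωB97M-V/def2-TZVP the median reaction energy for this step's class would be about +17 kcal/mol in place of +8.4 kcal/mol.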